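`Clc1cc[n:7]cc1.FC(F)(F)[C:1](=[O:8])[O:9][OH:4]`

The bonds at stake are N7-O4, H4-O8, O4-H4 and O4-O9, with their heavy atoms all labelled in the reaction as drawn: `Clc1cc[n:7]cc1.FC(F)(F)[C:1](=[O:8])[O:9][OH:4]>>Clc1cc[n+:7]([O-:4])cc1.FC(F)(F)[C:1]([OH:8])=[O:9]`. As drawn, from left to right, this step is an oxidation of a pyridine at nitrogen to its N-oxide by a peracid. The ring partner `Clc1cc[n:7]cc1` is a six-membered ring of five carbons and N7, with a chlorine on the ring carbon opposite N7. N7 has two ring neighbours, carries no hydrogen and bears no formal charge. The peracid `FC(F)(F)[C:1](=[O:8])[O:9][OH:4]` is an open chain: a trifluoromethyl group is bonded to C1, C1 is double-bonded to O8 and single-bonded to O9, O9 is joined to O4, and O4 carries H4. Three of the four bonds at stake run to O4, and H4 stands in two of them. At the ring, N7-O4 forms, joining the ring nitrogen to the peroxide oxygen that carries H4. In the peracid, O4-O9 breaks and O4-H4 breaks, and H4-O8 forms on the carbonyl oxygen. C1-O8 drops to a single bond and O9-C1 rises to a double bond. The ring product `[O-:4][n+:7]1ccc(Cl)cc1` has a new oxygen on the ring nitrogen, with a formal positive charge on N7 and a formal negative charge on O4, which has N7 as its one neighbour. The other product `[O:9]=[C:1]([OH:8])C(F)(F)F` is new as a carboxylic acid: O9 is now its carbonyl oxygen, and O8 bears the former H4. The class here is one where two molecules meet at the saddle point; the barriers stand above the separated molecules, and B3LYP-D3(BJ)/def2-SVP supplied energies, geometries and harmonic frequencies, for ideal gases at 298.15 K, 1 atm each. Three terms lead from the electronic barrier to the free energy of activation: zero-point energy, thermal enthalpy, and minus the temperature times the entropy, each as a change. This step's barrier goes from 5.2 kcal/mol in electronic energy to 14.5 kcal/mol in free energy: by +9.3 kcal/mol. The entropy term alone comes to +9.3 kcal/mol: at the saddle point two molecules move as one unit, and free motion has turned into vibration. The median of the corrections over 58 counted steps of this class is +10.2 kcal/mol; between +9.7 kcal/mol and +12.4 kcal/mol lie four of five; the step told here lies under that range. Once 10.2 kcal/mol was added, the electronic barrier came within the margin, 2.2 kcal/mol, of the barrier in free energy in at least four of five counted steps; estimate a further step likewise. This step's own sum, 15.4 kcal/mol, misses the computed 14.5 kcal/mol by 0.9 kcal/mol: inside the margin; the margin is the longer of that range's two sides from the median, so a step beyond the end nearer the median can still lie inside it.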